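Begin at the reactant end of the path, where no bond has yet started to change, and with the drawing itself: `CCOC(=O)[N-:1]/[N+:9](C)=[N:3]/C.Cl[C:2]#[CH:5]>>CCOC(=O)[N:1]1[N:9](C)[N:3](C)[CH:5]=[C:2]1Cl`. The step drawn here, read from left to right, is a 1,3-dipolar cycloaddition of an azimine to an alkyne. Take nothing in that line on trust, and read it atom by atom. On the left, N1 carries the ester group and the formal negative charge. N9 carries a methyl group and the formal positive charge. N3 carries the other methyl group and is drawn with a double bond to N9. So three nitrogens stand in a row, each with a substituent. The second molecule has two carbons joined by a triple bond: C2 carries the chlorine and C5 carries the hydrogen.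

On the right, those five atoms make one ring, in the sequence N1, N9, N3, C5, C2. Count it again to be sure: three nitrogens and two carbons. The ester group stays on N1, the methyl groups stay on N9 and N3, and the chlorine stays on C2. No formal charge remains. Which nitrogen meets which carbon? The drawing settles that: C2, with its chlorine, is bonded to N1, and C5 is bonded to N3. What has to change? Two bonds form, N3-C5 and N1-C2. N3-N9 drops to a single bond. C5-C2, drawn triple on the left, is drawn double on the right.

A number is worth nothing until its terms are stated. Unless something else is named, an energy here is an electronic energy at B3LYP-D3(BJ)/def2-SVP in the gas phase, and a barrier is counted from the complex of the two partners. Charges are IAO charges and bond orders are Wiberg bond orders in the IAO basis.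

Where does the transition state lie? The transition state lies at 36% of the stretch of the path in which the bonds change. And how far apart stand N3 and C5, and N1 and C2, at that point? At 36% of the stretch of the path in which the bonds change the electronic energy at B3LYP-D3(BJ)/def2-SVP in the gas phase is 13.2 kcal/mol above the complex of the two partners, with N3-C5 at 2.10 Å (bond order 0.35), N1-C2 at 2.30 Å (0.24).

How high is that saddle point? The calculation gives a barrier in electronic energy above the complex of the two partners at B3LYP-D3(BJ)/def2-SVP in the gas phase that comes to 13.2 kcal/mol. Beside it stands a barrier in electronic energy above the complex of the two partners at ωB97M-V/def2-TZVP//B3LYP-D3(BJ)/def2-SVP in the gas phase that comes to 16.6 kcal/mol.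

What do the bond orders say of the position of this transition state? The two forming bonds have made 27% of their change in bond order at the transition state, on average: by that measure (under 40% early, over 60% late) it is early; where it lies on the way, in per cent of the stretch, is another measure. The path runs in one stage.

What lengths and bond orders do N3-C5 and N1-C2 reach on the other side of the transition state? At 98% of the stretch of the path in which the bonds change the electronic energy at B3LYP-D3(BJ)/def2-SVP in the gas phase is 38.5 kcal/mol below the complex of the two partners, with N3-C5 at 1.44 Å (bond order 1.09), N1-C2 at 1.59 Å (0.89). The point at 98% of that stretch is not the path's end: its energy stands 14.0 kcal/mol above the minimum at the product end of the path. The whole step has a reaction energy in electronic energy between the minima at the two ends of the path at B3LYP-D3(BJ)/def2-SVP in the gas phase that comes to -52.5 kcal/mol.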